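The quaternary stereocentre, with its methyl group, its chain ending in a trisubstituted alkene and its alkenyl link to an aromatic ring fused to a cyclic carbamate, passes through this step untouched, and the metal keeps its phosphorus-bound ligands on both sides. The step reads: `[CuH:1]<-1(<-[P](C)(C)C)(<-[CH2:3]=[CH:5]1[C@](/C=C/c1ccc2c(c1)[nH]c(=O)o2)(C)CCC=C(C)C)<-[P:4](C)(C)C>>[Cu:1]([C@H:5]([C@](CCC=C(C)C)(/C=C/c1ccc2oc(=O)[nH]c2c1)C)[CH3:3])(<-[P:4](C)(C)C)<-[P](C)(C)C`

An arrow in the drawing shows a ligand atom that lends electrons to the metal, and neighbouring carbons with arrows are held side-on as one unit. In the starting complex Cu1 holds two trimethylphosphine ligands. Cu1 also carries the hydride H1 and the side-on alkene C3-C5. C5 is bonded to the quaternary carbon, and C3 is the terminal methylene carbon. The change drawn is an insertion of an alkene into a copper-hydrogen bond that leaves copper on the inner carbon. By the drawing, C3-H1 forms, and Cu1-H1 and Cu1-C3 break. The product is an alkyl copper complex in which C5 carries Cu1 and C3 has become a methyl group. OrbMol v2 (a neural network potential) supplied both geometries and energies; OrbMol v2 imitates ωB97M-V/def2-TZVPD, and a small network trained at this level on similar steps corrected both geometries and energies.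

Which alkene carbon receives H1? The direction of addition was set by the drawing and not chosen by the calculation, and the direction with Cu1 on C3 is not told here. Does either of the other carbon-carbon double bonds take part? No other reactive group of the molecule was tried. Which spin state applies to the copper complex? The complex was computed as a singlet throughout. What lies before and after this event in the cycle? Just this step of the cycle was calculated.

The departing hydrogen comes first. In the reactant form Cu1-H1 is 1.61 Å, at the transition state 1.62 Å. Its partner on carbon comes next. C3-H1 is 1.64 Å at the saddle and 1.09 Å in the product form. The metal's other departing contact completes this set. Cu1-C3 stands at 2.12 Å at the saddle point, against 2.19 Å in the reactant form and 2.97 Å in the product form. Within the carbon frame, C5-C3 runs from 1.35 Å through 1.42 Å at the saddle point to 1.53 Å. Further readings complete the geometry: Cu1-C5 is 2.03 Å in the product form, and Cu1-P4 is 2.26 Å both at the saddle point and in the product form.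

Barriers are counted from the starting minimum, as gas-phase electronic energy. The path from the reactant form crosses a saddle point 12.7 kcal/mol above the start. One starting conformer underlies the barrier. The step ends 14.0 kcal/mol below its start. What do these energies leave out for the migrating atom? Zero-point energy is left out of the electronic energies, and a hydrogen moves in this step.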